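Question: how does `[O:2]=[C:5]1CCO[CH2:3]1` rearrange to `C1C[C@@H]2O[C@@H]2O1`, in what sequence do the bonds change, where does the transition state lie and how high is the barrier?

The reactant is a five-membered ring that holds one ether oxygen and one ketone group. C5 is the carbonyl carbon and O2 its oxygen. C3 is the ring carbon next to C5, and its other ring neighbour is the ether oxygen. C3 carries the hydrogen H3. The labelled reaction is `C1C[C:5](=[O:2])[CH2:3]O1>>C1C[C@@H:5]2[O:2][C@@H:3]2O1`. In the product the former H3 sits on C5, and O2 bridges C5 and C3, so a three-membered ring is fused onto the five-membered one. Reading the two drawings against each other, C3-H3 breaks, C5-H3 forms, O2-C3 forms, and O2-C5 drops to a single bond. The four reacting atoms C3, H3, C5 and O2 make up the ring of the transition state.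

From the structures alone, the forecaster reasoned that a carbonyl group is traded for a small fused ring and that the product should therefore lie at much greater energy than the ketone. It reasoned that the second oxygen on C3 would help the product somewhat, but it thought that this would not make up for the lost carbonyl group. For such a step the forecaster expected a transition state that comes late on the path and a very high barrier. On the sequence, the forecaster argued that the hydrogen shift should turn C5 into a tetrahedral carbon before O2 could reach C3. The hydrogen transfer was therefore expected to run ahead of the ring closure. The forecaster pictured two stages along the path, though it assumed only one saddle point.

Now the path itself, from the ketone end onward. Two conventions come in here: unless something else is named, an energy here is an electronic energy at B3LYP-D3(BJ)/def2-SVP in the gas phase, and a barrier is counted from the minimum at the reactant end of the path, and by bond order is meant the Wiberg bond order in the IAO basis.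

The place to look is the hydrogen H3 between its two carbons, with the distance from O2 to C3 beside it. In the calculation, at 25% of the stretch of the path in which the bonds change the electronic energy at B3LYP-D3(BJ)/def2-SVP in the gas phase is 64.4 kcal/mol above the minimum at the reactant end of the path, with C5-H3 at 1.23 Å (bond order 0.64), O2-C3 at 2.43 Å (0.26), C3-H3 at 1.85 Å (0.18). For the two bonds to hydrogen, along the path C3-H3 and C5-H3 change together. Their midpoints can be given for each: C3-H3 is half changed at 14% of the stretch of the path in which the bonds change, and C5-H3 is half changed at 18% of that stretch.

Where is the top of the path? On the same scale, the transition state lies at 34% of that stretch. The climb to it comes out as a barrier of 66.5 kcal/mol in electronic energy above the minimum at the reactant end of the path at B3LYP-D3(BJ)/def2-SVP in the gas phase. A single-point energy on the same geometry gives a barrier of 66.0 kcal/mol in electronic energy above the minimum at the reactant end of the path at ωB97M-V/def2-TZVP//B3LYP-D3(BJ)/def2-SVP in the gas phase. As to the height, the blind forecast of 80.0 kcal/mol for the barrier in electronic energy above the minimum at the reactant end of the path at B3LYP-D3(BJ)/def2-SVP in the gas phase lies 13.5 kcal/mol over the calculated value.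

Beyond the top, what remains to watch is the closure of the small ring by O2 and C3. For this bond, O2-C3 is half changed at 64% of the stretch of the path in which the bonds change. Concerning the sequence, the blind forecast that C5-H3 would change before O2-C3 along the path holds: along the path C5-H3 changes before O2-C3. The forecast that the transition state would be late holds: judged by how far the bond changes have come, the transition state is late.

The product end shows the bonds of the fused ring in place: at 100% of the stretch of the path in which the bonds change the electronic energy at B3LYP-D3(BJ)/def2-SVP in the gas phase is 34.7 kcal/mol above the minimum at the reactant end of the path, with C5-H3 at 1.10 Å (bond order 0.93), O2-C3 at 1.61 Å (0.80), C3-H3 at 2.27 Å (0.01). On the number of stages, the blind forecast that the path would run in two stages does not hold: the path runs in one stage.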